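Bonds to make and break, by label, in `CC[S:9][O:2][CH2:8][C:5]#[C:6]C>>CC[S@:9]([C:6](C)=[C:5]=[CH2:8])=[O:2]`: C6-S9 forms, C8-O2 breaks. The step drawn here, read from left to right, is a [2,3]-sigmatropic rearrangement of a propargylic sulfenate to an allenyl sulfoxide.

Reactant now. S9 carries an ethyl group and O2, and nothing else. O2 links S9 to C8. C8 is a methylene carbon with two hydrogens, bonded to O2 and to C5. C5 and C6 are the two alkyne carbons, joined by a triple bond; C5 carries C8 and no hydrogen, C6 carries a methyl group and no hydrogen. Reading along the connected atoms gives S9, O2, C8, C5, C6, a stretch of five atoms with three atoms between S9 and C6. The new bond C6-S9 joins the two ends of that stretch, and C8-O2 breaks inside it. The other three bonds of the stretch keep their atoms and change order: O2-S9 rises to a double bond, C5-C8 rises to a double bond, and C6-C5 drops from a triple to a double bond. The ethyl group and the methyl group stay as drawn, with no bond in them changing. At the saddle point the reacting atoms form a ring of five atoms: S9, O2, C8, C5 and C6. New in the product is an allene running from C6 through C5 to the methylene end C8, with C6 bearing the methyl group and S9. S9 now bears the ethyl group, C6 and a double bond to O2, and the drawing gives it one definite configuration.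

Counted from the reactant at its lowest located minimum: electronic energies, gas phase, geometries from B3LYP-D3(BJ)/def2-SVP throughout. -6.0 kcal/mol: by so much this step's barrier moves from B3LYP-D3(BJ)/def2-SVP, 23.2 kcal/mol, to B3LYP-D3(BJ)/def2-TZVP, 17.2 kcal/mol. That move has a median of -5.3 kcal/mol in its class (42 steps computed alike) and runs from -6.0 kcal/mol to -4.3 kcal/mol in eight of ten: this step lies at the lower edge of that span. Add the class's median to a barrier at B3LYP-D3(BJ)/def2-SVP: in eight of ten or more of these steps the sum lay within 1.0 kcal/mol of the barrier at B3LYP-D3(BJ)/def2-TZVP; on a next step of the class allow for as much. For this step the sum is 17.9 kcal/mol and the barrier at B3LYP-D3(BJ)/def2-TZVP 17.2 kcal/mol: 0.7 kcal/mol apart, within the allowance; taken as it is, the barrier at B3LYP-D3(BJ)/def2-SVP misses that at B3LYP-D3(BJ)/def2-TZVP by 6.0 kcal/mol; this step is itself among the 42 steps counted.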